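Groups at the reacting atoms, straight from the drawing. On the left, `CC(=O)/[CH:7]=[N+:2](\C)[CH2-:5]` has an acetyl group on C7 and a methyl group on N2; C5 is a methylene end with the formal negative charge, and N2 holds the formal positive charge. The other reactant, `FC(F)(F)[CH:6]=[CH2:1]`, has a trifluoromethyl group on C6 and a bare methylene end at C1. The right side is one molecule, `CC(=O)[C@@H:7]1[N:2](C)[CH2:5][C@H:6](C(F)(F)F)[CH2:1]1`. The step drawn here, read from left to right, is a 1,3-dipolar cycloaddition of an azomethine ylide to an alkene.

Two bonds are new on the product side: C7-C1 and C5-C6. C1-C6 drops to a single bond. The double bond that N2 shares with C7 on the left is a single bond in the product. A five-membered ring closes, made of C7, N2, C5, C6 and C1. Both formal charges are gone, and N2 is a neutral ring nitrogen that keeps its methyl group. C7 carries the acetyl group and one hydrogen, C6 carries the trifluoromethyl group and one hydrogen, and C5 and C1 are ring methylene carbons. C7 and C6 are stereocentres, each drawn with a defined configuration.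

A reaction energy is the difference between the separate, relaxed molecules of the two sides; only the level of the energy changes: the geometries are those of B3LYP-D3(BJ)/def2-SVP; all energies are electronic energies in the gas phase. This step's reaction energy is -55.8 kcal/mol at B3LYP-D3(BJ)/def2-SVP and -62.4 kcal/mol at ωB97M-V/def2-TZVP: a shift of -6.6 kcal/mol. Within the class, over 449 counted steps, the median shift is -6.9 kcal/mol and eight of ten fall between -8.5 kcal/mol and -5.0 kcal/mol; this step, one of those counted, lies inside that span. With a further step of this class in hand, the reaction energy at ωB97M-V/def2-TZVP is estimated as the one at B3LYP-D3(BJ)/def2-SVP less 6.9 kcal/mol, usually to within 1.9 kcal/mol, as far as that span reaches from the median; that margin is on the change of level alone. Applied to this step, the rule turns -55.8 kcal/mol into -62.7 kcal/mol (less 6.9 kcal/mol), where ωB97M-V/def2-TZVP gives -62.4 kcal/mol; the difference, 0.3 kcal/mol, is inside the margin.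

How often such an estimate holds was counted on some computed cases of the class; for further cases it may hold less often.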